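What could the forecaster see, and what could it not? It could see two structures, the bonds that change, the level, the medium and what was asked; it could see no number of the calculation.

The step as drawn is `Fc1ccc([N:2]=[N+:1]=[N-:7])cc1.CC(=O)O[CH:6]=[CH2:4]>>CC(=O)O[C@H:6]1[N:7]=[N:1][N:2](c2ccc(F)cc2)[CH2:4]1`. The step drawn here, read from left to right, is a 1,3-dipolar cycloaddition of an azide to an alkene. Partner A is `[N-:7]=[N+:1]=[N:2]c1ccc(F)cc1`, which bears N1, N2 and N7, and partner B is `[CH2:4]=[CH:6]OC(C)=O`, which bears C4 and C6. In the drawing, the ring bearing fluorine hangs on N2 and the acetate oxygen stands on C6, while C4 is the methylene end of the alkene. N2-C4 and N7-C6 are the new bonds, so a ring of five atoms closes, made of N2, N1, N7, C6 and C4.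

What can be reasoned from that alone? The forecaster reasoned that the acetoxy oxygen would donate into the alkene. It expected C4 to be the electron-rich end and C6 to be the electron-poor one. On the azide, the forecaster mistook N2 for the nitrogen most able to accept electron density from a nucleophilic carbon, and N7 for the nucleophilic end, when in fact the substituted N2 is the nucleophilic end and the terminal N7 the electrophilic one. The forecaster concluded that N2-C4 should form well ahead of N7-C6. At the transition state it expected N2-C4 to be fairly advanced and N7-C6 to be noticeably longer.

And the height of the climb? The forecaster thought that the azide would have to bend and the alkene would have to pyramidalize. It reasoned that joining two molecules would add an entropic penalty to the free energy. The vinyl ester was thought to be a moderately good partner for the azide. The forecaster expected the free-energy barrier to stand above the electronic one.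

Where on the path should the transition state lie? The forecaster reasoned that both forming bonds would still be extended at that point. It expected the ring to be only partly shaped and the transition state to be central.

Now the calculation, one question at a time. Does the path stop anywhere on the way to the ring? The path has a single stage. How do the two forming bonds behave along it? Along the path N7-C6 and N2-C4 change together.

How long are they at the saddle point? The optimised structure has N2-C4 measuring 2.12 Å at the transition state. The forecast of 2.15 Å for N2-C4 is 0.03 Å longer than the calculated value and counts as a hit. For the other new bond, the calculation finds N7-C6 measuring 2.13 Å. The forecast of 2.40 Å for N7-C6 is 0.27 Å longer than the calculated value. Side by side, N2-C4 at the transition state, 2.12 Å, and N7-C6, 2.13 Å, are about the same. For scale, the product end of the path has N2-C4 measuring 1.46 Å at the product end of the path and N7-C6 measuring 1.48 Å.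

A length says how far apart two atoms stand, and the bonding between them is a separate question. Charges are IAO charges and bond orders are Wiberg bond orders in the IAO basis, at B3LYP-D3(BJ)/def2-SVP. The saddle point carries an N2-C4 bond order of 0.34 at the transition state and an N7-C6 bond order of 0.36. What of the bonds already present in the two molecules? There the same structure has an N2-N1 bond order of 1.40, an N7-N1 bond order of 2.09 and a C4-C6 bond order of 1.52.

How far have the new bonds come along their whole course? N2-C4 stands at 35% of its change in bond order, and N7-C6 stands at 36% of its change in bond order. On average the two forming bonds stand at 36% of their change in bond order. The blind forecast that the transition state would be central does not hold: the transition state is early.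

Has charge passed from one molecule to the other by then? Partner A has taken up 0.04 e of charge at the transition state, and partner B has given up 0.04 e of charge at the transition state.

What remains to be known is the energy, and its terms need fixing beforehand. The level is B3LYP-D3(BJ)/def2-TZVP//B3LYP-D3(BJ)/def2-SVP in the gas phase, the energies are given in free energy (harmonic, 1 M) and a barrier is counted from the separated molecules, unless something else is named. Between the two ends of the step, the calculation arrives at a -6.1 kcal/mol reaction energy at B3LYP-D3(BJ)/def2-TZVP//B3LYP-D3(BJ)/def2-SVP in the gas phase, in free energy (harmonic, 1 M), between the separate, relaxed molecules of the two sides.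

What does the saddle point cost, and who pays? Reshaping each partner has its price, and the contact between them pays some of it back. The 22.4 kcal/mol of electronic energy to distort partner A, the 11.1 kcal/mol of electronic energy to distort partner B and the electronic interaction energy of -18.2 kcal/mol between them add up to the barrier of 15.3 kcal/mol in electronic energy above the separated molecules at B3LYP-D3(BJ)/def2-SVP in the gas phase. Partner by partner, the electronic distortion energy of partner B at B3LYP-D3(BJ)/def2-SVP in the gas phase, 11.1 kcal/mol, is smaller than that of partner A, 22.4 kcal/mol. The frontier orbitals offer one further measure of the pairing. The gap from the HOMO of partner A to the LUMO of partner B at B3LYP-D3(BJ)/def2-SVP, 5.9 eV, and the gap from the HOMO of partner B to the LUMO of partner A at B3LYP-D3(BJ)/def2-SVP, 5.8 eV, are about the same.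

One question is left, the climb in free energy. For it the calculation yields a 31.8 kcal/mol barrier at B3LYP-D3(BJ)/def2-TZVP//B3LYP-D3(BJ)/def2-SVP in the gas phase, in free energy (harmonic, 1 M), above the separated molecules. The blind forecast of 28.0 kcal/mol for the barrier in free energy (harmonic, 1 M) above the separated molecules at B3LYP-D3(BJ)/def2-TZVP//B3LYP-D3(BJ)/def2-SVP in the gas phase lies 3.8 kcal/mol under the calculated value. For steps of this kind the more reliable ωB97M-V/def2-TZVP puts the reaction energy about 10 kcal/mol lower than B3LYP-D3(BJ)/def2-TZVP does, which would make it about -16 kcal/mol in free energy for this step.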